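`[H]/[N:9]=[C:6](/C)O.[H]/N=[CH:5]/[NH2:3]`

Which bonds have to be made and broken among C5, C6, N3, N9, H5 and H3 in `[H]/[N:9]=[C:6](/C)O.[H]/N=[CH:5]/[NH2:3]>>C[CH:6](O)[NH2:9].N=[C:5]=[NH:3]`? A carbon-hydrogen bond forms, a hydrogen-nitrogen bond forms, a carbon-hydrogen bond breaks, a hydrogen-nitrogen bond breaks, a carbon-nitrogen single bond becomes a double bond and a carbon-nitrogen double bond becomes a single bond: this pattern the step shares with the other members of its class, steps that start from two molecules, all from a public data set, all recomputed alike. In the steps of one class the same bonds change and the same ones share an atom; the members have at most 9 non-hydrogen atoms.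

What does each molecule bring to the step? The molecule that holds C6 has a methyl group and a hydroxyl group on C6, and a double bond from C6 to N9; N9 bears one hydrogen. The molecule that holds C5 has H5 on C5, a double bond from C5 to an unlabelled nitrogen that bears one hydrogen, and a single bond from C5 to N3; N3 bears H3 and one other hydrogen.

Where do the hydrogens go? Two hydrogens pass from the molecule that holds C5 to the molecule that holds C6. C5-H5 breaks and C6-H5 forms. N3-H3 breaks and N9-H3 forms. C6-N9 drops to a single bond, and N3-C5 rises to a double bond.

What do the reacting atoms make at the saddle point? There they form a ring of six atoms: C6, H5, C5, N3, H3 and N9.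

What is new in the products? C6 now bears the former H5, and N9 bears the former H3 beside its original hydrogen. C5 now stands between two double bonds to nitrogen, and each of these nitrogens bears one hydrogen.

Geometries from B3LYP-D3(BJ)/def2-SVP; on them electronic energies in the gas phase, barriers from the separated molecules. From B3LYP/def2-SVP to B3LYP-D3(BJ)/def2-SVP this step's barrier goes from 45.3 kcal/mol to 40.2 kcal/mol: by -5.1 kcal/mol. That move has a median of -5.6 kcal/mol in its class (33 steps computed alike) and runs from -6.7 kcal/mol to -4.8 kcal/mol in eight of ten: this step lies inside that span. For a next step of this class computed alike, add the class's median to its barrier at B3LYP/def2-SVP and allow 1.1 kcal/mol either way for the barrier at B3LYP-D3(BJ)/def2-SVP: it held in eight of ten or more of these steps. Taken as it is, this step's barrier at B3LYP/def2-SVP misses the one at B3LYP-D3(BJ)/def2-SVP by 5.1 kcal/mol; with the median added the sum reads 39.7 kcal/mol and misses by 0.5 kcal/mol: within the allowance. This step is itself among the 33 steps counted.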